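I start with the drawing. The reactant is `C/[CH:4]=[CH:7]/[N:5]=[C:3](/N)[CH2:9]C`. C3 is the carbon of the carbon-nitrogen double bond. It carries an amino group and the ethyl group, whose methylene carbon is C9. N5 links C3 to C7. C7 is doubly bonded to C4, and C4 bears a methyl group. The product is `C[CH:4](/[CH:7]=[N:5]\[C-:3]=[NH2+])[CH2:9]C`.

Now the bonds. C9-C3 breaks. C9-C4 forms. The ethyl group therefore moves from one end of the chain C3, N5, C7, C4 to the other end. C7-C4 drops to a single bond. C7-N5 rises to a double bond. N5-C3 drops to a single bond. The bond from C3 to the amino nitrogen rises to a double bond. In the drawn product C3 keeps a formal negative charge and the amino nitrogen a positive one.

What would one expect from the structures alone? Although an alkyl carbon can bridge both ends in a concerted shift, the forecaster reasoned, mistakenly, that a saturated alkyl group has no way to stay bonded continuously on such a migration. It reasoned that the ethyl group should therefore come largely free of C3 ahead of its capture at C4. The old bond was expected to stretch first, and the new bond was expected to come only once the fragment had swung across. The forecaster pictured a single saddle point with a bond-breaking phase and then a distinct bond-forming phase. The forecaster judged the product to be costly, so the saddle point should sit towards the product end. The barrier was expected to be like that of cleaving a weakened carbon-carbon single bond, and the forecaster thought that donation from the amino group would ease it somewhat.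

I fix my terms next. On energies, what follows is electronic energy at B3LYP-D3(BJ)/def2-SVP in the gas phase wherever nothing else is named, with each barrier counted from the minimum at the reactant end of the path. On bonding, by bond order is meant the Wiberg bond order in the IAO basis, by charge the IAO charge.

Now I walk the path. I watch C9 and its two partners, C3 and C4. Where does C9 stand near the middle? In the calculation, 49% into the stretch of the path in which the bonds change, the electronic energy at B3LYP-D3(BJ)/def2-SVP in the gas phase stands at 79.0 kcal/mol above the minimum at the reactant end of the path; C9-C4 is 2.27 Å long (bond order 0.36), C9-C3 is 2.27 Å long (0.45).

Where is the top? By the computed path, the transition state comes at 55% of the stretch of the path in which the bonds change. The climb comes out as a 79.8 kcal/mol barrier in electronic energy above the minimum at the reactant end of the path at B3LYP-D3(BJ)/def2-SVP in the gas phase. A single-point energy on the same geometry gives an 84.6 kcal/mol barrier in electronic energy above the minimum at the reactant end of the path at ωB97M-V/def2-TZVP//B3LYP-D3(BJ)/def2-SVP in the gas phase. On the height, the blind forecast of 58.0 kcal/mol for the barrier in electronic energy above the minimum at the reactant end of the path at B3LYP-D3(BJ)/def2-SVP in the gas phase lies 21.8 kcal/mol under the calculated value.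

Next question: where does that top lie in terms of bonding? The blind forecast that the transition state would be late does not hold: judged by how far the bond changes have come, the transition state is central.

I look at each bond's midpoint. For the bond to C3, C9-C3 reaches half of its change at 46% of the stretch of the path in which the bonds change. For the bond to C4, C9-C4 reaches half of its change at 58% of that stretch. As for the sequence, the blind forecast that C9-C3 would change before C9-C4 along the path has the numbers leaning for it: they put C9-C3 ahead, though not by enough on every measure for a firm call.

How many phases does the path have? Regarding its shape, the forecast that the path would run in two stages does not hold: along the path the bonds change in one stage.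

I finish at the product end. What to look at there is how closely C9 sits to C4 and how distant C3 has become. Close to the end, 97% into the stretch of the path in which the bonds change, the electronic energy at B3LYP-D3(BJ)/def2-SVP in the gas phase stands at 53.3 kcal/mol above the minimum at the reactant end of the path; C9-C4 is 1.72 Å long (bond order 0.93), C9-C3 is 2.60 Å long (0.04).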